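On seeing `C[NH:3][CH2:8][NH:9][CH:4]=O` drawn beside `[CH2:8]=[NH:9]` and `C[NH:3][CH:4]=O`, the forecaster thought of a formyl group walking from one nitrogen to the other while the carbon between the two nitrogens leaves as an imine. The drawn structures say what has to happen. N3 carries the methyl group and is joined to C8. C8 is joined to N9, and N9 carries the formyl carbon C4. In the products C4 sits on N3, and C8 and N9 have gone off as a separate small molecule. So N3-C4 forms, N9-C4 breaks and C8-N3 breaks, and the four atoms N3, C8, N9 and C4 have to close up into a ring of four atoms for that to go through in the same step.

The forecaster reasoned that a ring this small would be costly to reach. It thought that the lone pair on N3 would overlap poorly with the carbonyl group at the angles such a ring allows. It also argued that the stabilisation of the old amide would have to be given up before the new amide could pay anything back. The methyl group on N3 was thought to make that nitrogen a somewhat better nucleophile, and the forecaster judged that this would help only slightly. With no second molecule to lend a hand, the forecaster expected a demanding barrier for a molecule on its own.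

On the look of the saddle point, the forecaster assumed that an imine plus a formamide would hold less bonding than the starting molecule. It therefore expected the step to cost energy overall, and it inferred that the transition state would lie toward the product side. In the forecaster's view the new bond to C4 should already be fairly short there. The old amide bond should be stretched past its normal length.

Now to what the calculation gives, geometry to begin with. The path has a single stage, and the saddle point has a single imaginary frequency of 565i cm-1. The amide bond that has to go starts as N9-C4 measuring 1.36 Å at the reactant end of the path. The optimised saddle point shows N3-C4 measuring 1.58 Å at the transition state. On that distance, the forecast of 1.75 Å for N3-C4 came out 0.17 Å too long. Next to it in the ring the structure has N9-C4 measuring 2.02 Å. The forecast of 1.85 Å for N9-C4 came out 0.17 Å too short. The third bond of the set, the one between the methyl-bearing nitrogen and the central carbon, appears as C8-N3 measuring 1.80 Å, against C8-N3 measuring 1.43 Å at the reactant end of the path.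

Lengths tell only part of how much bonding is left. For the rest, by bond order is meant the Wiberg bond order in the IAO basis, by charge the IAO charge, at B3LYP-D3(BJ)/def2-SVP. Around the formyl carbon the saddle point comes with a bond order of 0.78 for N3-C4 at the transition state and a bond order of 0.37 for N9-C4. The bond that becomes the imine double bond comes with a bond order of 1.38 for C8-N9. Counted as progress, N3-C4 stands at 63% of its change in bond order, and N9-C4 stands at 71% of its change in bond order. For the remaining bond, C8-N3 stands at 48% of its change in bond order. Over the set, on average the three forming and breaking bonds stand at 61% of their change in bond order. Where the saddle point lies along the way is then stated plainly: the blind forecast that the transition state would be late holds: the transition state is late.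

What remains is the cost. For the energies, the level is ωB97M-V/def2-TZVP//B3LYP-D3(BJ)/def2-SVP in the gas phase and the energies are given in electronic energy, unless something else is named; a barrier is counted from the minimum at the reactant end of the path. The step as a whole comes with an 18.3 kcal/mol reaction energy in electronic energy between the minima at the two ends of the path at ωB97M-V/def2-TZVP//B3LYP-D3(BJ)/def2-SVP in the gas phase. The climb to the four-atom ring is a barrier in electronic energy above the minimum at the reactant end of the path at ωB97M-V/def2-TZVP//B3LYP-D3(BJ)/def2-SVP in the gas phase that comes to 67.8 kcal/mol. Against that figure, the blind forecast of 42.0 kcal/mol for the barrier in electronic energy above the minimum at the reactant end of the path at ωB97M-V/def2-TZVP//B3LYP-D3(BJ)/def2-SVP in the gas phase came out 25.8 kcal/mol too low.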